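`O=[CH:9]/[C:3](O)=[CH:2]\[OH:6]`

Which bonds have to be made and broken between C9, O6, C3 and C2 in `O=[CH:9]/[C:3](O)=[CH:2]\[OH:6]>>O[C:3]#[CH:2].O=[CH:9][OH:6]`? The bonds that change in this step: a carbon-oxygen bond forms, a carbon-carbon bond breaks, a carbon-oxygen bond breaks and a carbon-carbon double bond becomes a triple bond; the members of its class, steps that start from one molecule, drawn from a public data set and recomputed here, share this pattern. The class takes in which changing bonds share an atom and leaves out all else in a structure; in size the members go up to 10 non-hydrogen atoms.

You make C9-O6, and you break C3-C9 and C2-O6, all in the same step, while C3-C2 rises to a triple bond. Now, what sits at these atoms in the reactant? C9 is an aldehyde carbon: it carries a doubly bonded oxygen and one hydrogen, and it hangs on C3. C3 bears a hydroxy group and the double bond to C2. C2 bears one hydrogen and the hydroxy oxygen O6, which has a hydrogen of its own. What does the drawing tell you about that double bond? C9 and O6 stand cis across it. At the saddle point, C9, C3, C2 and O6 form a ring of four atoms. And what comes out? You get two molecules. One is `[CH:2]#[C:3]O`, hydroxyacetylene, an ynol with the hydroxy group on C3 and the hydrogen on C2. The other is `O=[CH:9][OH:6]`, formic acid, in which C9 now bears O6 as its hydroxy group.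

Gas phase, electronic energies, barriers from the minimum at the reactant end of the path; the geometries come from B3LYP-D3(BJ)/def2-SVP. Between M06-2X/def2-TZVP and ωB97M-V/def2-TZVP this step's barrier moves by -3.0 kcal/mol: from 87.6 kcal/mol to 84.6 kcal/mol. The class's own record, 87 steps computed alike: a median move of -2.3 kcal/mol, eight of ten from -3.5 kcal/mol to -1.5 kcal/mol: this step lies inside that span. What carries over to a next step computed alike is the barrier at M06-2X/def2-TZVP plus the class's median, with an allowance of 1.2 kcal/mol, as an estimate of the barrier at ωB97M-V/def2-TZVP: in the class itself that held for eight of ten or more of the steps. If nothing is added, this step's barrier at M06-2X/def2-TZVP is 3.0 kcal/mol off the one at ωB97M-V/def2-TZVP; the sum with the median, 85.3 kcal/mol, is 0.7 kcal/mol off, within the allowance. This step belongs to the 87 steps counted.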